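Question: how does the barrier for adding the nitrile sulfide `[S-:3][N+:9]#[C:4]c1ccc(Cl)cc1` to an alkyne differ between the difluoromethyl alkyne `C[C:5]#[C:8]C(F)F` and the hydroxymethyl alkyne `CC#CCO`?

In the nitrile sulfide, S3 is bound to N9, N9 to C4, and C4 carries the chlorophenyl ring. In each alkyne, C5 carries a methyl group and C8 carries the group that varies. Two new bonds form, C4-C8 and S3-C5. The varied group sits directly on C8, an atom that gains a bond, and everything else in the two reactions is identical. The product of the difluoromethyl member, `Cc1snc(-c2ccc(Cl)cc2)c1C(F)F`, holds a five-membered ring.

The forecaster pictured the nitrile sulfide as a rather electron-rich dipole that would react most easily with an alkyne whose empty orbitals were pulled down. It reasoned that the two fluorines would drain density from C8 and C5 and lower the acceptor level of the alkyne. The forecaster expected the hydroxymethyl group to be nearly neutral and to leave its alkyne with a barrier that stayed higher. The hydroxyl might also bind to the negatively charged sulfur in the complex, and the forecaster expected part of that binding to be lost at the transition state. The forecaster concluded that the difluoromethyl member would have the lower barrier, and it judged how wide the gap would be.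

What follows is electronic energy at ωB97M-V/def2-TZVP on geometries from B3LYP-D3(BJ)/def2-SVP in the gas phase wherever nothing else is named, with each barrier counted from the complex of the two partners. On the order of the two barriers, the blind forecast that the difluoromethyl member would have the lower barrier holds: the barrier in electronic energy above the complex of the two partners at ωB97M-V/def2-TZVP//B3LYP-D3(BJ)/def2-SVP in the gas phase for the hydroxymethyl member, 18.7 kcal/mol, is higher than that for the difluoromethyl member, 17.3 kcal/mol. For the size of the difference, the blind forecast of 1.5 kcal/mol for the gap by which the difluoromethyl member would lie below the other, both barriers taken in electronic energy above the complex of the two partners at ωB97M-V/def2-TZVP//B3LYP-D3(BJ)/def2-SVP in the gas phase, came out 0.1 kcal/mol too large, which counts as a hit. In the calculation, the barrier in electronic energy above the complex of the two partners at ωB97M-V/def2-TZVP//B3LYP-D3(BJ)/def2-SVP in the gas phase of the difluoromethyl member lies 1.4 kcal/mol below that of the hydroxymethyl member.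

Now each transition state. Bond orders are Wiberg bond orders in the IAO basis, at B3LYP-D3(BJ)/def2-SVP. The group stands on C8. The next bond to ask about is C4-C8. For this bond, C4-C8 at the transition state of the hydroxymethyl member, 2.31 Å, is shorter than that bond at the transition state of the difluoromethyl member, 2.35 Å. S3-C5 forms at the other end of the alkyne, on the carbon with the methyl group. For the rest, the two members are about the same in the S3-C5 distance, the share of its change in bond order that C4-C8 has made and the share of its change in bond order that S3-C5 has made, all at the transition state. Within each member, S3-C5 and C4-C8 are about equally far along at the transition state of the difluoromethyl member, and at the transition state of the hydroxymethyl member, S3-C5 and C4-C8 are about equally far along. On the position along the path, the transition state is early in both members.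

Where the step ends, the reaction energy in electronic energy between the minima at the two ends of the path at ωB97M-V/def2-TZVP//B3LYP-D3(BJ)/def2-SVP in the gas phase for the difluoromethyl member, -80.9 kcal/mol, is lower than that for the hydroxymethyl member, -78.0 kcal/mol. Last, the calculation has a barrier of 15.5 kcal/mol in electronic energy above the complex of the two partners at B3LYP-D3(BJ)/def2-SVP in the gas phase for the difluoromethyl member. The other member comes to a barrier of 16.6 kcal/mol in electronic energy above the complex of the two partners at B3LYP-D3(BJ)/def2-SVP in the gas phase for the hydroxymethyl member.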